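Which bonds have to be made and broken in `CCS(=O)(=O)[N:8]=[S@:4](CC)[CH2:5][CH3:7]>>[CH2:7]=[CH2:5].CCS(=O)(=O)[NH:8][S:4]CC`? As drawn, from left to right, this step is a syn elimination of a sulfilimine over five centres, the nitrogen taking the beta hydrogen, giving an alkene and a sulfenamide. H7-N8 forms, while H7-C7 and C5-S4 break, and C7-C5 rises to a double bond. The reactant `CC[S:4]([CH2:5][CH3:7])=[N:8]S(=O)(=O)CC` is a sulfilimine in which S4 carries two ethyl groups and is joined to N8 by a drawn double bond. The reacting ethyl group has C5 as its methylene carbon, bonded to S4, and C7 as its methyl carbon, which bears H7 and two further hydrogens. N8 also carries an ethylsulfonyl group: it is bonded to that group's sulfur, which bears two doubly bonded oxygens and an ethyl group. One product is ethene, `[CH2:7]=[CH2:5]`, made up of C7 and C5 with two hydrogens on each. The other is the sulfenamide `CC[S:4][NH:8]S(=O)(=O)CC`, in which N8 bears the former H7, the sulfonyl sulfur and S4, now joined to it by a single bond. S4 has three bonded partners in the reactant and two in this product: N8 and the second ethyl group. All barriers rest on electronic energies from B3LYP-D3(BJ)/def2-SVP; the geometries are those optimised in the gas phase, and a solvent model enters by single-point energies on them; every barrier is taken from the reactant at its lowest located minimum. For this step a barrier of 21.2 kcal/mol in the gas phase stands beside one of 23.9 kcal/mol in a conductor-like polarizable continuum model of toluene, and the shift is +2.7 kcal/mol. Taking the 75 counted steps of the class together, the shift of the barrier has +1.7 kcal/mol as its median and +0.7 kcal/mol to +2.5 kcal/mol as the span of eight in ten; this step belongs to those counted and lies above that span. For a further step that belongs to this class, its barrier in the gas phase plus 1.7 kcal/mol stands for the one in the conductor-like model of toluene; the margin on that is 1.0 kcal/mol, the span's greatest distance from the median; what the margin covers is the shift's spread among the counted steps, not a model's error; with 1.0 kcal/mol of margin on 1.7 kcal/mol, eight cases of ten share the sign of the shift, while its size runs from +0.7 kcal/mol to +2.5 kcal/mol. With this step's own numbers the rule reads 21.2 kcal/mol plus 1.7 kcal/mol, or 22.9 kcal/mol; the calculation in the conductor-like model of toluene gives 23.9 kcal/mol; the two lie 1.0 kcal/mol apart, inside the margin; with nothing added the gap would be 2.7 kcal/mol; the margin goes by the span's longer side, so a step past the end that lies nearer the median may still be inside it. With the geometries unchanged, a better level, ωB97M-V/def2-TZVP, gives this step a gas-phase barrier of 34.0 kcal/mol.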